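Question: how does the cation in `C/[CH:8]=[CH:6]/[CH+][C:5](Cl)=[CH2:2]>>C[C@H:8]1[CH2:2][C+:5](Cl)C=[CH:6]1` close its ring, where does the transition state lie, and what does the step cost in energy?

Answer: C2 is a methylene end with two hydrogens, joined by a double bond to C5, and C5 carries the chlorine. C8 carries the methyl group and one hydrogen, and it is joined by a double bond to C6. Between C5 and C6 stands a single carbon with one hydrogen, which bears the formal positive charge as drawn. The chlorine therefore sits next to one reacting end, and the methyl group sits directly on the other. Comparing the two sides, one bond forms, C2-C8, and no drawn bond breaks. C2-C5 drops to a single bond, C6-C8 drops to a single bond, and the bond from C6 to the carbon between C5 and C6 rises to a double bond. The formal charge moves onto C5, the carbon with the chlorine. The product as drawn holds a five-membered ring.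

The step drawn here, read from left to right, is a 4 pi electrocyclic ring closure of a pentadienyl cation.

By bond order is meant the Wiberg bond order in the IAO basis, by charge the IAO charge, at B3LYP-D3(BJ)/def2-SVP. How long is the new bond at the transition state, and where do three of the changing bonds stand there? What happens to the charge on the two ends of the new bond?

The optimised structure has a C2-C8 distance of 2.37 Å at the transition state, set beside a C2-C8 distance of 1.54 Å at the product end of the path. The three bonds in question stand as C2-C8 with a bond order of 0.31 at the transition state, C2-C5 with a bond order of 1.47 and C6-C8 with a bond order of 1.35. C2-C8 stands at 24% of its change in bond order, and the saddle point is early. The path runs in one stage.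

For the charges, the calculation has a charge of -0.17 e on C2 at the reactant end of the path and a charge of -0.20 e on C2 at the transition state. The other end of the new bond has a charge of 0.08 e on C8 at the reactant end of the path and a charge of 0.04 e on C8 at the transition state.

How high is the climb, and where does the step end? The level is ωB97M-V/def2-TZVP//B3LYP-D3(BJ)/def2-SVP in the gas phase and the energies are given in electronic energy, unless something else is named; a barrier is counted from the reactant at its lowest located minimum. The ring closure has a barrier in electronic energy above the reactant at its lowest located minimum at ωB97M-V/def2-TZVP//B3LYP-D3(BJ)/def2-SVP in the gas phase that comes to 11.4 kcal/mol. The step ends with a reaction energy of -20.6 kcal/mol in electronic energy between the separate, relaxed molecules of the two sides at ωB97M-V/def2-TZVP//B3LYP-D3(BJ)/def2-SVP in the gas phase.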